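We start with what the forecaster had in front of it: the drawn structures, the list of bonds that change, the level and the medium, and no number from the calculation. On our board the step reads `C1C[CH:2]([CH:5]=[O:1])[CH2:9]1>>C1C[CH:2]=[CH:9]1.[H][H].[O+:1]#[C-:5]`.

The reactant `[O:1]=[CH:5][CH:2]1CC[CH2:9]1` is a four-membered carbon ring that carries a formyl group. The formyl carbon C5 is bonded to C2 and carries H5 and O1, and the neighbouring ring carbon C9 carries H9. Three bonds break, C5-H5, C9-H9 and C5-C2, and one forms, H5-H9. C2-C9 rises to a double bond, and O1-C5 rises from a double to a triple bond. What comes out is the ring alkene `C1=CCC1`, dihydrogen `[H][H]` and carbon monoxide `[C-]#[O+]`.

Let us follow the forecaster through this. The forecaster reasoned that the electrons of two strong carbon-hydrogen bonds would have to reorganize into H5-H9 at an awkward geometry. It expected C5-C2 to stretch and break in the same motion. The forecaster thought the developing ring double bond would offer no large pull on the barrier. The forecaster judged that the rupture of the two carbon-hydrogen bonds would carry the cost of the step.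

For the geometry, the forecaster pictured H5-H9 at the saddle point as substantially formed. It thought this distance would still be somewhat longer than in free dihydrogen. The formyl bond C5-H5 should be strongly stretched by then. The forecaster reasoned that the products would be reached only when the carbon monoxide left. The forecaster concluded that the saddle point would be late because bond breaking would dominate.

Now we turn to the calculation, and we fix our convention: unless something else is named, an energy here is an electronic energy at ωB97M-V/def2-TZVP on geometries from B3LYP-D3(BJ)/def2-SVP in the gas phase, and a barrier is counted from the minimum at the reactant end of the path.

How high is the climb? The calculated step carries a barrier of 80.8 kcal/mol in electronic energy above the minimum at the reactant end of the path at ωB97M-V/def2-TZVP//B3LYP-D3(BJ)/def2-SVP in the gas phase. The blind forecast of 80.0 kcal/mol for the barrier in electronic energy above the minimum at the reactant end of the path at ωB97M-V/def2-TZVP//B3LYP-D3(BJ)/def2-SVP in the gas phase lies 0.8 kcal/mol under the calculated value and counts as a hit. For the step as a whole we also write down a 40.7 kcal/mol reaction energy in electronic energy between the minima at the two ends of the path at ωB97M-V/def2-TZVP//B3LYP-D3(BJ)/def2-SVP in the gas phase. The path runs in one stage.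

We go to the bonds now. The new bond between the two hydrogens shows an H5-H9 distance of 0.76 Å at the product end of the path and an H5-H9 distance of 0.91 Å at the transition state. The forecast of 1.08 Å for H5-H9 is 0.17 Å longer than the calculated value. Then comes the formyl bond, with a C5-H5 distance of 1.12 Å at the reactant end of the path and a C5-H5 distance of 1.65 Å at the transition state. The forecast of 1.50 Å for C5-H5 is 0.15 Å shorter than the calculated value. On the ring side we write a C9-H9 distance of 1.10 Å at the reactant end of the path and a C9-H9 distance of 1.60 Å at the transition state. C9-H9 at the transition state, 1.60 Å, is shorter than C5-H5, 1.65 Å. The bond that ties the formyl carbon to the ring shows a C5-C2 distance of 1.51 Å at the reactant end of the path and a C5-C2 distance of 2.07 Å at the transition state.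

We need one definition on the board: charges are IAO charges and bond orders are Wiberg bond orders in the IAO basis, at B3LYP-D3(BJ)/def2-SVP.

The new link between the hydrogens has a bond order of 0.58 for H5-H9 at the transition state. The bond order of C5-H5 at the transition state, 0.29, and that of C9-H9, 0.32, are about the same. The bond order of C5-C2 at the transition state, 0.42, is larger than that of C9-H9, 0.32. The two remaining bonds on our list show a bond order of 2.27 for O1-C5 at the transition state and a bond order of 1.43 for C2-C9.

What about the two travelling hydrogens? The first of them appears as H5 with a charge of 0.08 e at the reactant end of the path and H5 with a charge of 0.01 e at the transition state. Beside it we put H9 with a charge of 0.12 e at the reactant end of the path and H9 with a charge of 0.02 e at the transition state.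

Now we ask how far each bond has come. C5-H5 stands at 68% of its change in bond order, and C9-H9 stands at 67% of its change in bond order. Along the path C5-H5 and C9-H9 change together. At the transition state, C5-C2 and H5-H9 are about equally far along. The step as a whole has a synchronicity of 0.95 at the transition state. The four forming and breaking bonds have made 63% of their change in bond order on average at the transition state. The blind forecast that the transition state would be late holds: the saddle point is late.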